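How does this nitrile oxide add to this alkyne, how high is the barrier, and how far does that barrier shift from one set of conditions to another?

Look first at what sits on the reacting atoms in `N#Cc1cccc([C:7]#[N+:8][O-:1])c1.COC(=O)[C:2]#[C:5]C(F)(F)F>>COC(=O)[c:2]1[o:1][n:8][c:7](-c2cccc(C#N)c2)[c:5]1C(F)(F)F`. On the left stands the nitrile oxide: C7 is triply bonded to N8, N8 carries the formal positive charge, and O1 carries the formal negative charge. C7 has one other substituent, a benzene ring. That ring bears a cyano group meta to the ring carbon that holds C7, and the cyano group appears unchanged in the product.

The other partner is an alkyne with a different group on each end. C2 bears the methyl ester group, attached through the carbonyl carbon, and C5 bears the trifluoromethyl group. Neither end carries a hydrogen. In the reactants O1 is bonded to N8 alone, and C2 and C5 each have two neighbours.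

The two alkyne carbons are therefore distinct, and the drawn product tells which way round the partners meet: O1 is bonded to C2, and C7 is bonded to C5. Follow the atoms round the product: C2, O1, N8, C7, C5, and back to C2. That is a five-membered ring, an isoxazole, with the ester group on C2, the trifluoromethyl group on C5 and the cyanophenyl group on C7. Each of these three carbons now has three neighbours. Nothing leaves, and every atom of both partners stands in the product.

At the saddle point the reacting atoms form a ring of five atoms: O1, N8 and C7 from the nitrile oxide, C2 and C5 from the alkyne.

Energies are electronic, at B3LYP-D3(BJ)/def2-SVP; the barrier is counted from the complex of the two partners; each number in a solvent rests on single points at the gas-phase geometries and is set against the gas phase; 0.5 kcal/mol or less counts as about the same. The calculation finds a barrier of 13.8 kcal/mol in the gas phase. In acetonitrile the conductor-like model leaves the barrier unchanged to the tenth of a kcal/mol and SMD raises it by 0.3 kcal/mol: both count as about the same as in the gas phase. In toluene the conductor-like model leaves the barrier unchanged to the tenth of a kcal/mol and SMD raises it by 0.6 kcal/mol: the first counts as about the same as in the gas phase. Acetonitrile and toluene leave the barrier about where the other does, 0.0 kcal/mol apart, both in the conductor-like model. The charges are IAO charges. The labelled atoms are O1, N8 and C7 of the nitrile oxide and C2 and C5 of the alkyne: C7-C5 and O1-C2 form as new bonds, and C7-N8 and C5-C2 each drop from a triple bond to a ring bond. At the transition state the labelled atoms bear about as much charge, signs aside, as at the reactant end of the path. Of every 100 steps computed alike whose labelled atoms bear about as much charge, signs aside, at the transition state, acetonitrile in the conductor-like model lowers the barrier in 51, leaves it about the same in 33 and raises it in 16: this step is one of the 33 with about the same barrier; in SMD acetonitrile leaves this step's barrier about the same.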